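Notes to self on this one. The forecaster could see the structures, the bonds that change, the level, the medium and what was being asked, and it could see no number from the calculation. Start where it started, with the drawing: `O=[C:11]1[C@H:2]2[CH:1]=[C:4](Cl)[C@@H:5]([O:9]1)[C:7](c1cccs1)=[CH:3]2>>O=[C:11]=[O:9].Cl[c:4]1[cH:1][cH:2][cH:3][c:7](-c2cccs2)[cH:5]1`.

As drawn, from left to right, this step is a retro-Diels-Alder loss of carbon dioxide from the bicyclic adduct of a 2-pyrone and an alkyne.

Read the left side slowly. C2 and C5 are the bridgeheads. C2 carries C11, the carbonyl carbon, and C11 is tied through O9 to C5, so C11 and O9 make up the bridge. The two drawn bonds that break are C2-C11 and C5-O9, and these two breaks let the bridge leave as `O=C=O`. What stays behind is the carbon frame. C1 sits between C2 and C4, C3 sits between C2 and C7, and C4 and C7 are both bonded to C5. Chlorine is on C4 and the thienyl group is on C7. The left side draws double bonds at C1-C4 and C3-C7. On the right, the same carbons make up the ring of `Cl[c:4]1[cH:1][cH:2][cH:3][c:7](-c2cccs2)[cH:5]1`, with C5 standing between the carbon that bears chlorine and the carbon that bears the thienyl group.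

The forecaster reasoned that a very stable small molecule and the new ring should make this step strongly exergonic. It reasoned that such a driving force should put the transition state early on the path. The two bonds were not expected to break alike. The forecaster judged the carbon-oxygen bond at C5 to be the weaker and the more polar one. It thought the electron deficiency developing at C5 could spread into the alkene that carries the thienyl group. It reasoned that C11 would gain its stability only as both bonds released. It expected C5-O9 to end up somewhat longer than C2-C11 at the transition state. The forecaster expected a moderate free energy barrier, and it thought the thienyl and chloro substituents should lower it slightly through conjugation with the forming ring.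

Now the calculation, energies to begin with. Barriers are counted from the minimum at the reactant end of the path; unless something else is named they are given in free energy (harmonic, 1 M), in the gas phase, at ωB97M-V/def2-TZVP//B3LYP-D3(BJ)/def2-SVP. For the whole step the calculation has a -53.2 kcal/mol reaction energy in free energy (harmonic, 1 M) between the minima at the two ends of the path at ωB97M-V/def2-TZVP//B3LYP-D3(BJ)/def2-SVP in the gas phase. The climb to the saddle point comes to a barrier of 19.3 kcal/mol in free energy (harmonic, 1 M) above the minimum at the reactant end of the path at ωB97M-V/def2-TZVP//B3LYP-D3(BJ)/def2-SVP in the gas phase. The blind forecast of 27.0 kcal/mol for the barrier in free energy (harmonic, 1 M) above the minimum at the reactant end of the path at ωB97M-V/def2-TZVP//B3LYP-D3(BJ)/def2-SVP in the gas phase was 7.7 kcal/mol too high.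

On to the two breaking bonds, carbon-carbon side to begin with. The path takes this bond from C2-C11 at 1.55 Å at the reactant end of the path to C2-C11 at 1.77 Å at the transition state. The forecast of 2.08 Å for C2-C11 was 0.31 Å too long. The carbon-oxygen bond runs from C5-O9 at 1.45 Å at the reactant end of the path to C5-O9 at 1.91 Å at the transition state. The forecast of 2.20 Å for C5-O9 was 0.29 Å too long.

What does the rest of the bonding look like at the saddle point? By bond order is meant the Wiberg bond order in the IAO basis, by charge the IAO charge, at B3LYP-D3(BJ)/def2-SVP. Around C2 the calculation has a C2-C1 bond order of 1.10 at the transition state and a C2-C3 bond order of 1.11. Around C5 the ring bonds show a C4-C5 bond order of 1.15 and a C5-C7 bond order of 1.13. The two bonds drawn double on the left show a C1-C4 bond order of 1.65 and a C3-C7 bond order of 1.60. In the departing unit there is an O9-C11 bond order of 1.40. O9 carries -0.33 e on O9 at the reactant end of the path, then -0.39 e on O9 at the transition state. C11 carries 0.52 e on C11 at the reactant end of the path, then 0.53 e on C11 at the transition state.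

Final question: how far have the two breaking bonds come? The bond order of C2-C11 at the transition state, 0.63, is larger than that of C5-O9, 0.46. C2-C11 has covered 31% of the way to its product bond order at the transition state, and C5-O9 has covered 49% of the way to its product bond order. C5-O9 is further along than C2-C11 at the transition state. The path runs in one stage, with a synchronicity of 0.77 at the transition state. On average the two breaking bonds stand at 40% of their change in bond order at the transition state. The blind forecast that the transition state would be early holds: the saddle point is early.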